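`C[C:2]1=[C:5](c2ccncc2)[C@@H:7]2CC[C@H:9]1[C:6]2=[O:4]`

A: Both reactions share one bridged ketone: a methyl group on C2, a double bond between C2 and C5, two methylene groups linking C7 and C9, and the carbonyl carbon C6 spanning C7 and C9. With the 4-pyridyl group on C5, the reaction reads `C[C:2]1=[C:5](c2ccncc2)[C@@H:7]2CC[C@H:9]1[C:6]2=[O:4]>>C[C:2]1=[CH:9]CC[CH:7]=[C:5]1c1ccncc1.[C-:6]#[O+:4]`.

B: And what happens to that frame?

A: C7-C6 and C9-C6 break, and C6 leaves with O4 as carbon monoxide. C5-C2 drops to a single bond, while C7-C5 and C2-C9 each rise to a double bond and C6-O4 rises to a triple bond. What stays behind is a ring of six carbon atoms with two double bonds.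

B: What is changed in the second reaction?

A: The group on C5 and nothing else. The partner there is `C[C:2]1=[C:5](c2cccc(F)c2)[C@@H:7]2CC[C@H:9]1[C:6]2=[O:4]`, with 3-fluorophenyl in place of 4-pyridyl. C5 loses no bond as drawn, but it is bonded to C7, an atom that loses its bond to C6. C9 is reached from C5 most directly through C2.

B: Then two questions are open. Does the change of group touch the barrier at all? And does it show up at C7-C6, at C9-C6, or at both?

A: Take the energies to begin with: here the level is ωB97M-V/def2-TZVP//B3LYP-D3(BJ)/def2-SVP in the gas phase, energies are told in electronic energy and a barrier is measured from the reactant at its lowest located minimum, save where something else is named. In the calculation, from the 3-fluorophenyl member to the 4-pyridyl member the barrier in electronic energy above the reactant at its lowest located minimum at ωB97M-V/def2-TZVP//B3LYP-D3(BJ)/def2-SVP in the gas phase goes up by 1.5 kcal/mol, from 39.3 kcal/mol to 40.8 kcal/mol.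

B: Now the transition states. The group stands next to C7. How long is C7-C6 in each member?

A: Here the optimised structures give this contrast: C7-C6 at the transition state of the 3-fluorophenyl member, 2.04 Å, is shorter than that bond at the transition state of the 4-pyridyl member, 2.11 Å.

B: And C9-C6, at the other end of the bridge?

A: For that bond, C9-C6 at the transition state of the 3-fluorophenyl member, 2.16 Å, is longer than that bond at the transition state of the 4-pyridyl member, 2.10 Å.

B: How do the two lengths compare within each member?

A: C9-C6 at the transition state of the 3-fluorophenyl member, 2.16 Å, is longer than C7-C6, 2.04 Å, and C7-C6 at the transition state of the 4-pyridyl member, 2.11 Å, and C9-C6, 2.10 Å, are about the same.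

B: What about the charges on the reacting carbons?

A: The charges are IAO charges and the bond orders are of Wiberg's kind, in the IAO basis, at B3LYP-D3(BJ)/def2-SVP. Across the pair, the two members are about the same in the charge on C7, the charge on C9 and the charge on C6, all at the transition state.

B: How far has each bond come in the 4-pyridyl member, and where on the path does the saddle point stand?

A: At the transition state of the 4-pyridyl member, C7-C6 and C9-C6 are about equally far along, and the transition state is central in both members.

B: Where does the step end?

A: On the product side, the reaction energy in electronic energy between the separate, relaxed molecules of the two sides at ωB97M-V/def2-TZVP//B3LYP-D3(BJ)/def2-SVP in the gas phase for the 3-fluorophenyl member, 10.1 kcal/mol, and that for the 4-pyridyl member, 10.0 kcal/mol, are about the same.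

B: And the barriers at the level of the geometries?

A: There, the barrier in electronic energy above the reactant at its lowest located minimum at B3LYP-D3(BJ)/def2-SVP in the gas phase for the 3-fluorophenyl member, 36.5 kcal/mol, is lower than that for the 4-pyridyl member, 37.8 kcal/mol.

B: Does the barrier go along with the C7-C6 distance at the transition state?

A: In this pair the lower barrier in electronic energy above the reactant at its lowest located minimum at ωB97M-V/def2-TZVP//B3LYP-D3(BJ)/def2-SVP in the gas phase goes with the shorter C7-C6 distance at the transition state.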